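`CC(=O)/[CH:2]=[N+:5](/C)[O-:3].COC[CH:7]=[CH2:9]`

What does exchanging the methoxymethyl group on C7 for an acetamido group do to the barrier and the transition state of this nitrone addition?

The nitrone `CC(=O)/[CH:2]=[N+:5](/C)[O-:3]` carries an acetyl group on C2, and N5 bears a methyl group as well as O3. The alkene `COC[CH:7]=[CH2:9]` has the methoxymethyl group on its internal carbon C7, with the ether oxygen one carbon removed from C7. The alkene `CC(=O)N[CH:7]=[CH2:9]` has the amide nitrogen of its acetamido group directly on C7. C9 is a plain methylene end in both alkenes. In both reactions C2-C9 and O3-C7 form, and C7 is one of the reacting atoms. The one change therefore sits on an atom that takes part in a new bond.

The forecaster reasoned that the acetyl group would make C2 electron-poor. It expected the lone pair of the amide nitrogen to push electron density onto C9. It reasoned that this push would narrow the orbital gap with the nitrone and lower the barrier. The forecaster argued that the oxygen of the methoxymethyl group could not donate into the alkene through a saturated carbon. It expected the acetamido member to have the lower barrier, and it also guessed the size of the gap.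

Here the level is ωB97M-V/def2-TZVP//B3LYP-D3(BJ)/def2-SVP in the gas phase, energies are told in electronic energy and a barrier is measured from the separated molecules, save where something else is named. The blind forecast that the acetamido member would have the lower barrier holds: the barrier in electronic energy above the separated molecules at ωB97M-V/def2-TZVP//B3LYP-D3(BJ)/def2-SVP in the gas phase for the methoxymethyl member, 11.8 kcal/mol, is higher than that for the acetamido member, 10.4 kcal/mol. As to size, the blind forecast of 4.0 kcal/mol for the gap by which the acetamido member would lie below the other, both barriers taken in electronic energy above the separated molecules at ωB97M-V/def2-TZVP//B3LYP-D3(BJ)/def2-SVP in the gas phase, came out 2.6 kcal/mol too large. In the calculation, the barrier in electronic energy above the separated molecules at ωB97M-V/def2-TZVP//B3LYP-D3(BJ)/def2-SVP in the gas phase of the acetamido member lies 1.4 kcal/mol below that of the methoxymethyl member.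

Now the transition states. By bond order is meant the Wiberg bond order in the IAO basis, by charge the IAO charge, at B3LYP-D3(BJ)/def2-SVP. Taking both members together, the transition state is early in both members. The varied group stands on C7, and the bond to look at now is O3-C7. Here the share of its change in bond order that O3-C7 has made at the transition state of the acetamido member, 31%, is smaller than that at the transition state of the methoxymethyl member, 38%. At the other end of the alkene, the share of its change in bond order that C2-C9 has made at the transition state of the acetamido member, 46%, is larger than that at the transition state of the methoxymethyl member, 40%. Within the member with the ether side chain, C2-C9 and O3-C7 are about equally far along at the transition state of the methoxymethyl member.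

Each path ends in a five-membered ring, `COC[C@H]1C[C@@H](C(C)=O)N(C)O1` for the methoxymethyl member and `CC(=O)N[C@@H]1C[C@H](C(C)=O)N(C)O1` for the acetamido member. Between the two ends of the step, the reaction energy in electronic energy between the separate, relaxed molecules of the two sides at ωB97M-V/def2-TZVP//B3LYP-D3(BJ)/def2-SVP in the gas phase for the acetamido member, -35.9 kcal/mol, is higher than that for the methoxymethyl member, -37.0 kcal/mol.

Charges come next, starting from the atom that bears the varied group. At that atom, the charge on C7 at the transition state of the acetamido member, 0.02 e, is more positive than that at the transition state of the methoxymethyl member, -0.08 e. For the atoms of the other forming bond, the two members are about the same in the charge on C2 and the charge on C9, all at the transition state. At the nitrone oxygen, the charge on O3 at the transition state of the methoxymethyl member, -0.42 e, is more positive than that at the transition state of the acetamido member, -0.50 e.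

Does the charge on O3 at the transition state go along with the barrier here?

In this pair the lower barrier in electronic energy above the separated molecules at ωB97M-V/def2-TZVP//B3LYP-D3(BJ)/def2-SVP in the gas phase goes with the more negative charge on O3 at the transition state.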